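`CC(=O)[C:7]1=[C:6](C)[C@@H:9]2CC[C@H:1]1[C:8]2=[O:3]>>CC(=O)[C:7]1=[CH:1]CC[CH:9]=[C:6]1C.[C-:8]#[O+:3]`

`CCC[C:7]1=[C:6](C)[C@@H:9]2CC[C@H:1]1[C:8]2=[O:3]>>CCC[C:7]1=[CH:1]CC[CH:9]=[C:6]1C.[C-:8]#[O+:3]`

As drawn, from left to right, either reaction is a cheletropic loss of carbon monoxide from a cyclic ketone to a diene.

The one change between the structures sits on C7: the acetyl member carries an acetyl group there, the propyl member a propyl group. Each reactant is a bicyclic ketone. A six-membered ring runs through C1, C7, C6, C9 and two methylene carbons, and the carbonyl carbon C8, double-bonded to O3, bridges C1 and C9. C7 and C6 share a ring double bond, and C6 bears a methyl group. In both members C9-C8 and C1-C8 break; nothing new links atoms that were apart. C7-C1 rises to a double bond, C9-C6 rises to a double bond, C8-O3 rises to a triple bond, and C6-C7 drops to a single bond. C7 keeps all its neighbours, and the changed group stays attached to it. That group therefore sits on an atom that neither gains nor loses a neighbour, next to C1, which parts from the carbonyl carbon. The products in both members are carbon monoxide, made of C8 and O3, and a six-membered ring diene bearing the changed group on C7 and the methyl group on C6.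

Which barrier is the lower is said only for gaps over 1.0 kcal/mol; electronic energy and the level B3LYP-D3(BJ)/def2-SVP apply to every barrier here; a barrier means, for both members, the height above the reactant at its lowest located minimum; one set of geometries, from the gas phase, serves both media.

The barriers in the gas phase are 35.8 kcal/mol for the acetyl member and 37.2 kcal/mol for the propyl member: the two lie 1.4 kcal/mol apart, and the acetyl member has the lower barrier.

The acetyl member's barrier stands at 36.9 kcal/mol and the propyl member's at 38.3 kcal/mol in a conductor-like polarizable continuum model of toluene, a gap of 1.4 kcal/mol with the acetyl member as the lower.

The barriers move by +1.1 kcal/mol for the acetyl member and by +1.1 kcal/mol for the propyl member between the gas phase and the conductor-like model of toluene; the gap, the propyl member's barrier less the acetyl member's, stays at +1.4 kcal/mol: unchanged to the tenth.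

Among 320 counted pairs that 264 reactions of the class form, a barrier's move has a median size of 1.1 kcal/mol, a gap's move one of 0.1 kcal/mol, and eight of ten gaps move by no more than 0.3 kcal/mol; counted over the 131 pairs whose gap is called in the gas phase: the same order in the conductor-like model of toluene in 122, the other order in none, too close to call in 9; this pair is among those counted.

Should a further pair of this class come up, the gap in the conductor-like model of toluene is estimated as the gap in the gas phase, plus or minus 0.3 kcal/mol in eight cases of ten; against a gap's 0.1 kcal/mol, a barrier's own median move is 1.1 kcal/mol: twice as much or more; these numbers leave aside how near the continuum model comes to the truth.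

The gap of this pair moves by 0.0 kcal/mol, which lies within the 0.3 kcal/mol that covers eight cases of ten; and the order stands: the lower barrier is the acetyl member's in the gas phase and in the conductor-like model of toluene.

How often such an estimate holds was counted on some computed cases of the class; for further cases it may hold less often.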